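Look at the drawing before you think about any energy: `C[N+:8](=[CH2:4])[CH2-:7].C[CH:9]=[CH2:3]>>C[N:8]1[CH2:4][CH2:3][C@@H:9](C)[CH2:7]1`. Take the hydrogen member. C4 and C7 are the two methylene ends on N8, which also carries a methyl group, and `[CH2:3]=[CH:9]C` has its methyl group on C9. Which atoms take new bonds? Two bonds form, C4-C3 and C7-C9, and a five-membered ring closes.

Now make the one change: `C/[N+:8]([CH2-:7])=[CH:4]/C`. Where does the new methyl group stand? On C4, directly on one of the two dipole atoms that take a new bond.

What would you say from the drawing alone? The forecaster reasoned that a methyl group on a dipole end would stabilize the dipole and leave it less eager to react. The forecaster argued that the same group would push the partners apart at the forming bond. It expected both effects to raise the barrier. The forecaster concluded that the hydrogen member would have the lower barrier, and it guessed a size for the gap.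

The setting, unless another is named: electronic energy, ωB97M-V/def2-TZVP//B3LYP-D3(BJ)/def2-SVP, the gas phase, with a barrier measured from the separated molecules. The blind forecast that the hydrogen member would have the lower barrier holds: the barrier in electronic energy above the separated molecules at ωB97M-V/def2-TZVP//B3LYP-D3(BJ)/def2-SVP in the gas phase for the methyl member, 2.5 kcal/mol, is higher than that for the hydrogen member, 0.1 kcal/mol. On the size of the gap: the blind forecast of 1.5 kcal/mol for the gap by which the hydrogen member would lie below the other, both barriers taken in electronic energy above the separated molecules at ωB97M-V/def2-TZVP//B3LYP-D3(BJ)/def2-SVP in the gas phase, came out 0.9 kcal/mol too small, which counts as a hit.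

What does the methyl group on C4 do to the barrier? The barrier in electronic energy above the separated molecules at ωB97M-V/def2-TZVP//B3LYP-D3(BJ)/def2-SVP in the gas phase of the methyl member lies 2.4 kcal/mol above that of the hydrogen member.

Now go to the transition states. Which bond comes up next? Take the one that touches the new methyl group. C4-C3 at the transition state of the hydrogen member, 2.50 Å, is longer than that bond at the transition state of the methyl member, 2.44 Å. By these lengths, the forecaster's guess that the methyl group would push the partners apart at this bond does not hold. Then move to the other end of the dipole. C7-C9 at the transition state of the hydrogen member, 2.52 Å, is longer than that bond at the transition state of the methyl member, 2.48 Å.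

Next, stay inside one member at a time and set its two forming bonds side by side. C4-C3 at the transition state of the hydrogen member, 2.50 Å, and C7-C9, 2.52 Å, are about the same. C7-C9 at the transition state of the methyl member, 2.48 Å, is longer than C4-C3, 2.44 Å.

How far has each bond come? Bond orders are Wiberg bond orders in the IAO basis, at B3LYP-D3(BJ)/def2-SVP. C4-C3 and C7-C9 are about equally far along at the transition state of the hydrogen member. C4-C3 and C7-C9 are about equally far along at the transition state of the methyl member. And where on the path do you stand? The transition state is early in both members. The two members are about the same in the mean share of their change in bond order that the two forming bonds have made and the synchronicity, all at the transition state.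

Where does the step end? The reaction energy in electronic energy between the separate, relaxed molecules of the two sides at ωB97M-V/def2-TZVP//B3LYP-D3(BJ)/def2-SVP in the gas phase for the methyl member, -71.3 kcal/mol, is higher than that for the hydrogen member, -73.4 kcal/mol.

And at the method that gave the geometries? The barrier in electronic energy above the separated molecules at B3LYP-D3(BJ)/def2-SVP in the gas phase for the hydrogen member, -2.7 kcal/mol, is lower than that for the methyl member, -0.6 kcal/mol.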